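Which bonds have to be made and broken, atom by atom, in `[N-:7]=[N+:9]=[O:5].C[C:4](C)=[CH:1]C(=O)C(F)(F)F>>C[C:4]1(C)[N:7]=[N:9][O:5][C@H:1]1C(=O)C(F)(F)F`?

As drawn, from left to right, this step is a 1,3-dipolar cycloaddition of nitrous oxide to an alkene. Two bonds form, O5-C1 and N7-C4. C1-C4 drops to a single bond, and O5-N9 drops to a single bond. Take the two molecules on the left one at a time. Nitrous oxide is a chain of three atoms: N7 at one end with a formal negative charge, N9 in the middle with a formal positive charge, and O5 at the other end, with a double bond on each side of N9. The alkene partner is also a ketone: C4 carries two methyl groups, and C1 carries one hydrogen and a carbonyl group whose carbon bears a trifluoromethyl group. The oxygen end of the chain bonds to C1, and the nitrogen end bonds to C4, the carbon with the two methyl groups. On the right stands a single molecule with a ring of five atoms, running C1, C4, N7, N9, O5 and back to C1. Its ring double bond lies between N7 and N9, and it has no formal charges. The drawing gives C1 a defined configuration.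

Electronic energies in the gas phase are used throughout; the two levels differ in how the energy is computed, not in the structures: the geometries are those of B3LYP-D3(BJ)/def2-SVP; a reaction energy is the difference between the separate, relaxed molecules of the two sides. This step's reaction energy is -3.7 kcal/mol at M06-2X/def2-TZVP and -6.2 kcal/mol at ωB97M-V/def2-TZVP: the reaction energy shifts by -2.5 kcal/mol. For this class (284 counted steps), the median shift is -2.3 kcal/mol and eight of ten fall between -2.9 kcal/mol and -1.8 kcal/mol; this step is among those counted and lies inside that span. As to a further step of the class, take 2.3 kcal/mol off the value at M06-2X/def2-TZVP, and the result estimates that step's reaction energy at ωB97M-V/def2-TZVP, with a margin of 0.6 kcal/mol, as far as that span reaches from the median; that margin is on the change of level alone. This step by the rule: -3.7 kcal/mol less 2.3 kcal/mol comes to -6.0 kcal/mol, where ωB97M-V/def2-TZVP gives -6.2 kcal/mol, a gap of 0.2 kcal/mol, inside the margin; if the 2.3 kcal/mol is left out, the gap comes to 2.5 kcal/mol.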